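Start with what is drawn. `Fc1ccc([N:3]=[N+:6]=[N-:4])cc1` carries a para-fluorophenyl ring on N3, with N6 in the middle of the azide chain and N4 bare at its end. `C[Se][CH:5]=[CH2:9]` carries a methylseleno group on C5, while C9 is a bare methylene end. Each molecule thus has one substituted end and one free end, and two ways of joining them exist.

One way is this: `Fc1ccc([N:3]=[N+:6]=[N-:4])cc1.C[Se][CH:5]=[CH2:9]>>C[Se][C@@H:5]1[N:3](c2ccc(F)cc2)[N:6]=[N:4][CH2:9]1`. N3-C5 and N4-C9 form, and the carbon bearing selenium ends up on the nitrogen bearing the ring. The other way is this: `Fc1ccc([N:3]=[N+:6]=[N-:4])cc1.C[Se][CH:5]=[CH2:9]>>C[Se][C@H:5]1[N:4]=[N:6][N:3](c2ccc(F)cc2)[CH2:9]1`. There N3-C9 and N4-C5 form, and the carbon bearing selenium ends up on the terminal nitrogen. Either way C5-C9 and N3-N6 each drop to a single bond, and a five-membered ring of three nitrogens and two carbons closes, `C[Se][C@H]1CN=NN1c1ccc(F)cc1` on one path and `C[Se][C@@H]1CN(c2ccc(F)cc2)N=N1` on the other.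

What could be expected from these structures alone? The forecaster reasoned that the lone pairs on selenium would make the alkene electron rich. It reasoned that C9 would be the nucleophilic end of the alkene and that positive charge would develop at C5. The forecaster judged that the azide would be the electron-poor molecule here. It mistakenly expected N4 to be the nucleophilic end of the azide and N3 to accept electrons best through its ring; in an azide the substituted nitrogen, here N3, is the nucleophilic end and the terminal N4 the electrophilic one. The forecaster expected that C9 would bond to N4 and that N3 would close onto C5. The other pairing should give a mismatched charge pattern. The forecaster thought that selenium would be a weaker donor than oxygen or nitrogen. The forecaster expected that the substituted carbon at substituted nitrogen path would have the lower barrier, and it guessed a size for the gap.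

The level is ωB97M-V/def2-TZVP//B3LYP-D3(BJ)/def2-SVP in the gas phase, the energies are given in electronic energy and a barrier is counted from the separated molecules, unless something else is named. On the order of the two paths, the blind forecast that the substituted carbon at substituted nitrogen path would have the lower barrier holds: the barrier in electronic energy above the separated molecules at ωB97M-V/def2-TZVP//B3LYP-D3(BJ)/def2-SVP in the gas phase on the substituted carbon at substituted nitrogen path, 19.8 kcal/mol, is lower than that on the substituted carbon at terminal nitrogen path, 21.1 kcal/mol. The blind forecast of 3.0 kcal/mol for the gap by which the substituted carbon at substituted nitrogen path would lie below the other, both barriers taken in electronic energy above the separated molecules at ωB97M-V/def2-TZVP//B3LYP-D3(BJ)/def2-SVP in the gas phase, came out 1.7 kcal/mol too large, which counts as a hit.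

The comparison needs stating on its own. The substituted carbon at substituted nitrogen path is favoured over the substituted carbon at terminal nitrogen path, of the paths computed: the barrier in electronic energy above the separated molecules at ωB97M-V/def2-TZVP//B3LYP-D3(BJ)/def2-SVP in the gas phase of the substituted carbon at terminal nitrogen path lies 1.3 kcal/mol above that of the substituted carbon at substituted nitrogen path. A careful reader will ask whether that order depends on the method. What do the barriers look like with the method that supplied the geometries? There, the barrier in electronic energy above the separated molecules at B3LYP-D3(BJ)/def2-SVP in the gas phase on the substituted carbon at substituted nitrogen path, 12.8 kcal/mol, is lower than that on the substituted carbon at terminal nitrogen path, 15.1 kcal/mol. A second thing has to be known: how the two products compare in energy. On the products, the reaction energy in electronic energy between the separate, relaxed molecules of the two sides at ωB97M-V/def2-TZVP//B3LYP-D3(BJ)/def2-SVP in the gas phase on the substituted carbon at substituted nitrogen path, -31.5 kcal/mol, and that on the substituted carbon at terminal nitrogen path, -30.9 kcal/mol, are about the same.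

Next come the transition states, and a definition belongs before any figure. The bond orders are of Wiberg's kind, in the IAO basis and the charges are IAO charges, at B3LYP-D3(BJ)/def2-SVP. Each path forms two bonds, and so two figures are needed per path. N3-C5 stands at 27% of its change in bond order at the transition state of the substituted carbon at substituted nitrogen path, and N4-C9 stands at 42% of its change in bond order. Are those two bonds really different in progress? At the transition state of the substituted carbon at substituted nitrogen path, N4-C9 is further along than N3-C5. The same question goes to the other path. N3-C9 stands at 36% of its change in bond order at the transition state of the substituted carbon at terminal nitrogen path, and N4-C5 stands at 35% of its change in bond order. At the transition state of the substituted carbon at terminal nitrogen path, N3-C9 and N4-C5 are about equally far along. Where do both saddle points stand on their paths? The transition state is early in both paths.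

One thing remains to be asked: where the two transition states differ in charge. On N4, the charge on N4 at the transition state of the substituted carbon at substituted nitrogen path, -0.16 e, and that at the transition state of the substituted carbon at terminal nitrogen path, -0.16 e, are about the same. On N3, the charge on N3 at the transition state of the substituted carbon at terminal nitrogen path, -0.16 e, is more positive than that at the transition state of the substituted carbon at substituted nitrogen path, -0.21 e. Does the charge on N3 at the transition state go along with the barrier in this pair?

In this pair the lower barrier in electronic energy above the separated molecules at ωB97M-V/def2-TZVP//B3LYP-D3(BJ)/def2-SVP in the gas phase goes with the more negative charge on N3 at the transition state.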